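`CS[C:2](=[S:5])[O:8][c:3]1ccc(-c2ccccn2)cc1`

The bond to be made is C3-S5 and the bond to be broken is C3-O8, in `CS[C:2](=[S:5])[O:8][c:3]1ccc(-c2ccccn2)cc1>>CS[C:2]([S:5][c:3]1ccc(-c2ccccn2)cc1)=[O:8]`. As drawn, from left to right, this step is a 1,3 shift of an aryl group from oxygen to sulfur in O-aryl thiono compounds. The reactant holds two rings, a benzene ring and a pyridine ring, each of them six-membered, joined to one another by a single carbon-carbon bond. On the pyridine ring that link stands at the carbon next to the nitrogen atom. On the benzene ring it stands para to C3, the ring carbon that carries the oxygen O8. C3 has no hydrogen; the two ring carbons beside it each carry one. O8 has two neighbours, C3 and C2. C2 is the carbon of the thiocarbonyl group: it bears O8 by a single bond, S5 by a double bond, and a methylsulfanyl group by a single bond to that group's sulfur. S5 is terminal, bound to C2 alone, and no atom in the reactant carries a formal charge. Around C2 the drawn bond types exchange: O8-C2 rises to a double bond, and C2-S5 drops to a single bond. The product has a new carbonyl group, in which O8 is terminal and bound to C2 alone. S5 now bears two single bonds, one to C2 and one to C3, and C3 now carries this sulfur where the reactant had oxygen. The two barriers told here count from the reactant at its lowest located minimum; in this class one molecule passes through the saddle point; all at B3LYP-D3(BJ)/def2-SVP, geometries and harmonic frequencies too, as an ideal gas at 298.15 K and 1 atm. A Gibbs free energy of activation adds to the electronic barrier the changes in zero-point energy, thermal enthalpy and, times minus the temperature, entropy. A barrier of 39.4 kcal/mol in free energy stands beside this step's electronic barrier of 39.8 kcal/mol: the correction is -0.4 kcal/mol. Among 253 steps of this class the correction runs from -1.8 kcal/mol to -0.4 kcal/mol in four cases of five, with -1.1 kcal/mol as its median; the step told here lies at the upper end of that range. An estimate for a further step of the class: its electronic barrier with 1.1 kcal/mol taken off, give or take 0.7 kcal/mol; at least four counted steps in five bear that out. Applied here the rule yields 38.7 kcal/mol, the calculation 39.4 kcal/mol; that leaves 0.7 kcal/mol, which is inside the margin.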